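`N#C[C:9]([CH:8]=[CH2:2])=[CH2:6].c1csc([CH:4]=[O:1])c1`

Two new single bonds have to be made in this step, C6-C4 and C2-O1. Both join the diene `C=CC(=C)C#N` to the aldehyde `O=Cc1cccs1`. The labelled reaction is `N#C[C:9]([CH:8]=[CH2:2])=[CH2:6].c1csc([CH:4]=[O:1])c1>>N#C[C:9]1=[CH:8][CH2:2][O:1][C@H:4](c2cccs2)[CH2:6]1`. Within the diene, C6-C9 drops to a single bond and C8-C2 drops to a single bond, while C9-C8 rises to a double bond. Within the aldehyde, C4-O1 drops to a single bond. The cyano group stays on C9 and the thiophene ring stays on C4. The product `N#CC1=CCO[C@H](c2cccs2)C1` holds a ring of six atoms with one oxygen in it.

At the saddle point the reacting atoms form a ring of six atoms, and its shape is exo. This saddle point and the minima on both sides of it were optimised at B3LYP-D3(BJ)/def2-SVP in the gas phase. Every other level discussed below is a single point on those structures.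

What this case can show is limited and should be stated as such. How high is the barrier at the level of the geometries? By how much does the number differ when the same structures are evaluated at each of four other levels? Nothing beyond these levels and this one saddle point is addressed. A convention is needed before any energy appears: barriers are counted from the separated molecules; unless something else is named they are given in electronic energy, in the gas phase, at B3LYP-D3(BJ)/def2-SVP.

The shifts are taken before the barriers themselves, beginning with the levels that keep the name of the starting one. With the dispersion term absent from the level's name, in electronic energy in the gas phase, the change from B3LYP-D3(BJ)/def2-SVP to B3LYP/6-31G(d)//B3LYP-D3(BJ)/def2-SVP raises the barrier, counted from the separated molecules, by 7.8 kcal/mol. With that term kept, in electronic energy in the gas phase, the change from B3LYP-D3(BJ)/def2-SVP to B3LYP-D3(BJ)/6-31G(d)//B3LYP-D3(BJ)/def2-SVP moves the barrier, counted from the separated molecules, by 0.5 kcal/mol, which counts as about the same. Next stand the two levels with the triple-zeta basis set. For the one, in electronic energy in the gas phase, the change from B3LYP-D3(BJ)/def2-SVP to M06-2X/def2-TZVP//B3LYP-D3(BJ)/def2-SVP raises the barrier, counted from the separated molecules, by 5.4 kcal/mol. For the other, in electronic energy in the gas phase, the change from B3LYP-D3(BJ)/def2-SVP to ωB97M-V/def2-TZVP//B3LYP-D3(BJ)/def2-SVP raises the barrier, counted from the separated molecules, by 6.1 kcal/mol.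

The barriers behind these shifts can now be set out in the same order of levels. The reference value is a 22.5 kcal/mol barrier in electronic energy above the separated molecules at B3LYP-D3(BJ)/def2-SVP in the gas phase. The single point that comes next yields a 30.3 kcal/mol barrier in electronic energy above the separated molecules at B3LYP/6-31G(d)//B3LYP-D3(BJ)/def2-SVP in the gas phase. Its counterpart with the dispersion term has a 22.0 kcal/mol barrier in electronic energy above the separated molecules at B3LYP-D3(BJ)/6-31G(d)//B3LYP-D3(BJ)/def2-SVP in the gas phase. Then comes a 27.9 kcal/mol barrier in electronic energy above the separated molecules at M06-2X/def2-TZVP//B3LYP-D3(BJ)/def2-SVP in the gas phase. The series of barriers closes with a 28.6 kcal/mol barrier in electronic energy above the separated molecules at ωB97M-V/def2-TZVP//B3LYP-D3(BJ)/def2-SVP in the gas phase.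

The reaction energies form a separate matter and are given for the same structures. For the level of the geometries the calculation finds a -22.6 kcal/mol reaction energy in electronic energy between the separate, relaxed molecules of the two sides at B3LYP-D3(BJ)/def2-SVP in the gas phase. The two related single points have a -16.0 kcal/mol reaction energy in electronic energy between the separate, relaxed molecules of the two sides at B3LYP/6-31G(d)//B3LYP-D3(BJ)/def2-SVP in the gas phase and a -22.1 kcal/mol reaction energy in electronic energy between the separate, relaxed molecules of the two sides at B3LYP-D3(BJ)/6-31G(d)//B3LYP-D3(BJ)/def2-SVP in the gas phase. The remaining two levels return a -24.3 kcal/mol reaction energy in electronic energy between the separate, relaxed molecules of the two sides at M06-2X/def2-TZVP//B3LYP-D3(BJ)/def2-SVP in the gas phase and a -24.3 kcal/mol reaction energy in electronic energy between the separate, relaxed molecules of the two sides at ωB97M-V/def2-TZVP//B3LYP-D3(BJ)/def2-SVP in the gas phase.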